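What exactly changes in this ring when it gives up carbon dioxide?

Start with the groups at the reacting atoms, and keep the labelled drawing in view: `O=[C:4]1[CH2:6][C:5](C(F)(F)F)=[CH:2][C@@H:9](c2ccccc2)[O:1]1>>O=[C:4]=[O:1].FC(F)(F)[C:5](=[CH2:6])/[CH:2]=[CH:9]/c1ccccc1`.

As drawn, from left to right, this step is a retro-hetero-Diels-Alder loss of carbon dioxide from a 3,6-dihydro-2-pyranone to a diene.

On the left stands one molecule, a six-membered ring with one oxygen in it. C4 is the carbonyl carbon: it bears an exocyclic oxygen by a double bond and is joined in the ring to O1 and C6. C6 is a methylene group between C4 and C5. C5 carries the trifluoromethyl group and is joined by the ring's double bond to C2, which bears one hydrogen. C9 carries a phenyl group and one hydrogen, is a stereocentre, and closes the ring through its bond to O1.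

On the right stand two molecules. One is carbon dioxide, built from C4, O1 and the exocyclic oxygen. The other is an open chain of four carbons in the order C6, C5, C2, C9, with the trifluoromethyl group on C5 and the phenyl group on C9.

Two bonds break: C6-C4 and C9-O1. Between atoms that were apart on the left, no bond forms. O1-C4 rises to a double bond. C6-C5 rises to a double bond, which makes C6 a methylene end. C2-C9 rises to a double bond, drawn trans, and C9 is a stereocentre no longer. C5-C2 drops to a single bond.

The geometries come from B3LYP-D3(BJ)/def2-SVP and stay the same at both levels; by reaction energy is meant the difference between the separate, relaxed molecules of the two sides; electronic energies in the gas phase are used throughout.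

This step's reaction energy reads -7.1 kcal/mol at B3LYP/def2-SVP and -1.5 kcal/mol at B3LYP-D3(BJ)/def2-SVP; the shift is +5.6 kcal/mol.

In this class, with 492 steps counted, the median shift is +4.3 kcal/mol and eight of ten fall between +3.6 kcal/mol and +5.9 kcal/mol; this step, one of those counted, lies inside that span.

For a further step of this class, the class's rule gives that step's reaction energy at B3LYP-D3(BJ)/def2-SVP as the one at B3LYP/def2-SVP plus 4.3 kcal/mol, with a margin of 1.6 kcal/mol, as far as that span reaches from the median; what the margin covers is the shift's spread among the counted steps, not the error of either level.

Applied to this step, the rule turns -7.1 kcal/mol into -2.8 kcal/mol (plus 4.3 kcal/mol); the value computed at B3LYP-D3(BJ)/def2-SVP is -1.5 kcal/mol, 1.3 kcal/mol away, inside the margin.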